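In `COc1cccc(/[CH:7]=[CH:6]/[CH2:2][SiH3:8])c1>>COc1cccc([C@H:7]([CH:6]=[CH2:2])[SiH3:8])c1`, which bonds change, and what do two kinds of calculation give for the barrier of this step?

Si8-C7 has to be made and Si8-C2 has to be broken. As drawn, from left to right, this step is a 1,3-silyl shift of an allylsilane.

Take the reactant piece by piece. It is a benzene ring with two substituents meta to each other: a methoxy group, which stands outside the bonds that change, and a three-carbon chain bearing silicon. The chain is attached to the ring through C7. C7 carries one hydrogen and is double-bonded to C6, which also carries one hydrogen. That double bond is trans as drawn: the ring on C7 and C2 on C6 stand on opposite sides of it. C2 is a methylene carbon, single-bonded to C6, and its remaining bond goes to Si8. Si8 carries three hydrogens, and all three stay on it through the step. This is one neutral molecule, with no partner and no formal charge on any atom.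

Four bonds change among the four labelled atoms C2, C6, C7 and Si8. Si8-C2 breaks and Si8-C7 forms. C2-C6 rises to a double bond. C6-C7 drops to a single bond.

What is new in the product is the Si8-C7 bond and a terminal double bond. C2 is now the methylene end of a vinyl group. C7 now bears the ring, one hydrogen, the silyl group and C6. C7 is a stereocentre, drawn with one configuration.

Gas phase, electronic energies, barriers from the reactant at its lowest located minimum; the geometries come from B3LYP-D3(BJ)/def2-SVP.

45.3 kcal/mol at M06-2X/def2-TZVP, 47.2 kcal/mol at ωB97M-V/def2-TZVP: this step's barrier moves by +1.9 kcal/mol between the two.

That move has a median of +1.5 kcal/mol in its class (138 steps computed alike) and runs from +1.1 kcal/mol to +2.0 kcal/mol in eight of ten: this step lies inside that span.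

The barrier at M06-2X/def2-TZVP with the class's median added came within 0.5 kcal/mol of the barrier at ωB97M-V/def2-TZVP in eight of ten or more of these steps: allow for as much on a next step of the class.

This step's own sum, 46.8 kcal/mol, misses its barrier at ωB97M-V/def2-TZVP by 0.4 kcal/mol: within the allowance; without the median added the miss is 1.9 kcal/mol; this step is one of the 138 steps counted.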